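A: Start from `C[N:2]([O:3][CH:5]=O)[NH2:9]`. N2 carries a methyl group, the amino nitrogen N9 and the oxygen O3. O3 in turn holds the formyl carbon C5, which has its own carbonyl oxygen and one hydrogen.

B: And the products?

A: `C[N:2]=[O:3]` and `O=[CH:5][NH2:9]`. The amino group ends up on the formyl carbon, and the methyl group stays on N2 beside O3.

B: Then name the bonds.

A: N9-C5 forms. C5-O3 breaks, and N2-N9 breaks. N2-O3 rises to a double bond.

B: N2, O3, C5 and N9: these are all the reacting atoms. What shape do they take at the saddle point?

A: A ring of four atoms. The saddle point and the minima on both sides of it were optimised at B3LYP-D3(BJ)/def2-SVP; every other level is a single point on those structures.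

B: Before any energy, say what your energies mean.

A: Here is the convention: what follows is electronic energy at B3LYP-D3(BJ)/def2-SVP in the gas phase wherever nothing else is named, with each barrier counted from the minimum at the reactant end of the path.

B: Two questions, then. What does the dispersion term do to the barrier of this step? And what does going to the other level with its own basis set do to it?

A: The dispersion term comes up now: at B3LYP-D3(BJ)/def2-SVP, in electronic energy, the D3(BJ) dispersion term moves the barrier, counted from the minimum at the reactant end of the path, by 0.9 kcal/mol, which counts as about the same.

B: And the change of level?

A: For this saddle point, going from B3LYP-D3(BJ)/def2-SVP to ωB97M-V/def2-TZVP//B3LYP-D3(BJ)/def2-SVP, in electronic energy in the gas phase, moves the barrier, counted from the minimum at the reactant end of the path, by 0.5 kcal/mol, which counts as about the same.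

B: Now the barriers themselves. How high is the climb from the reactant minimum to the four-membered saddle point?

A: As computed, the barrier in electronic energy above the minimum at the reactant end of the path in the gas phase, always with the saddle point and the minima on both sides as optimised at B3LYP-D3(BJ)/def2-SVP, comes to 50.3 kcal/mol at B3LYP-D3(BJ)/def2-SVP, 51.2 kcal/mol at B3LYP/def2-SVP and 49.8 kcal/mol at ωB97M-V/def2-TZVP.

B: And where does the product minimum lie?

A: At the level of the geometry the step has a reaction energy of -3.1 kcal/mol in electronic energy between the minima at the two ends of the path at B3LYP-D3(BJ)/def2-SVP in the gas phase.

B: With the dispersion term left out?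

A: That single point yields a reaction energy of -4.2 kcal/mol in electronic energy between the minima at the two ends of the path at B3LYP/def2-SVP//B3LYP-D3(BJ)/def2-SVP in the gas phase.

B: And the remaining level?

A: There the calculation finds a reaction energy of -2.6 kcal/mol in electronic energy between the minima at the two ends of the path at ωB97M-V/def2-TZVP//B3LYP-D3(BJ)/def2-SVP in the gas phase.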